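On first seeing `C[C@@H](O)[C@H]1CCO1` set beside `[CH-]=[O+][C@H](C)[C@@H](C)O`, the forecaster thought of a ring opening joined to a shift of one hydrogen between neighbouring carbons. The labelled reaction is `C[C@@H](O)[C@@H]1[O:8][CH2:6][CH2:1]1>>C[C@@H](O)[C@H]([O+:8]=[CH-:6])[CH3:1]`. The reactant holds a ring of four atoms, three carbons and the oxygen O8. In the product that ring is gone. C1-C6 breaks, C6-H6 breaks, and C1-H6 forms, so C1 ends as a methyl group. O8 keeps both of its carbon neighbours. As drawn, the product carries a formal positive charge on O8 and a formal negative charge on C6. The side chain with its hydroxyl and methyl groups is drawn the same on both sides of the arrow.

The forecaster reasoned that opening the small ring would help C1-C6 to stretch. It expected this help to be outweighed by the cost of making a carbanion-like C6 next to a positively charged oxygen. In the forecaster's view the side-chain groups were spectators that would do little for C6. The forecaster judged the product to be a very high-lying isomer of the ring. From this it inferred that the transition state should look like the product and should therefore come late on the path. The carbon-carbon bond of the ring was expected to be largely broken at that point. The hydrogen was expected to stand roughly midway in its transfer, and the forecaster thought that it would already be substantially detached from C6. The forecaster argued that the gas phase would offer no stabilisation of separated charge, so the barrier should be very large.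

The geometry comes before the energy. At the start the calculation gives C1-C6 measuring 1.54 Å at the reactant end of the path and C6-H6 measuring 1.10 Å. At the saddle point the three reacting atoms C1, H6 and C6 form a ring of three, and the calculation finds 1.30 Å for C1-H6 and 1.29 Å for C6-H6 and 2.09 Å for C1-C6 at the transition state. On the position of the migrating hydrogen, C1-H6 at the transition state, 1.30 Å, and C6-H6, 1.29 Å, are about the same.

Lengths alone do not tell how far each bond has changed, and bond orders are the next thing to consult; the charges are IAO charges and the bond orders are of Wiberg's kind, in the IAO basis, at B3LYP-D3(BJ)/def2-SVP. The calculation gives a bond order of 0.44 for C1-H6 at the transition state, a bond order of 0.49 for C6-H6 and a bond order of 0.56 for C1-C6. Expressed as progress, the three forming and breaking bonds have made 46% of their change in bond order on average. For the bond from C6 to the oxygen the calculation yields a bond order of 1.04 for C6-O8. The charge on the carbon that gives up the hydrogen can be followed as well: the calculation assigns a charge of -0.02 e on C6 at the reactant end of the path and then a charge of -0.15 e on C6 at the transition state. As to the course of the path, the path runs in one stage.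

Now the energies, for which a convention has to be fixed: what follows is electronic energy at ωB97M-V/def2-TZVP on geometries from B3LYP-D3(BJ)/def2-SVP in the gas phase wherever nothing else is named, with each barrier counted from the minimum at the reactant end of the path. The climb to the saddle point comes out of the calculation as an 86.3 kcal/mol barrier in electronic energy above the minimum at the reactant end of the path at ωB97M-V/def2-TZVP//B3LYP-D3(BJ)/def2-SVP in the gas phase. For the whole step the calculation gives a reaction energy of 47.7 kcal/mol in electronic energy between the minima at the two ends of the path at ωB97M-V/def2-TZVP//B3LYP-D3(BJ)/def2-SVP in the gas phase.

The guesses can now be taken one at a time, the two distances at the head of the list. For the bond from the migrating hydrogen to its original carbon, the blind forecast of 1.35 Å for C6-H6 at the transition state came out 0.06 Å too long, which counts as a hit. For the ring bond between the two carbons, the forecast of 2.15 Å for C1-C6 came out 0.06 Å too long, which counts as a hit. On the place of the saddle point along the path, the blind forecast that the transition state would be late does not hold: this is a central transition state. On the height of the climb, the blind forecast of 68.0 kcal/mol for the barrier in electronic energy above the minimum at the reactant end of the path at ωB97M-V/def2-TZVP//B3LYP-D3(BJ)/def2-SVP in the gas phase came out 18.3 kcal/mol too low.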